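What does it take for this diol to pass a hydrogen and a carbon fragment across the double bond of the alkene, and how high is the climb?

Seeing the two structures, the forecaster pictured one concerted transfer through a ring of six atoms, in which the hydrogen and the carbon fragment would cross in a single event. Let us look at the drawings with that thought in mind, and name the players: partner A is `O[CH2:1][CH2:6][OH:9]`, which bears C1, C6, H9 and O9, and partner B is `[CH2:5]=[CH:3]C`, which bears C3 and C5. In partner A, C1 and C6 are joined by a single bond, C6 carries O9, and O9 carries H9, while C1 bears a hydroxyl group of its own. In partner B, C3 and C5 share the double bond, and C3 also bears a methyl group. Across the reaction, H9-C5 and C1-C3 form, while O9-H9 and C6-C1 break. C6-O9 rises to a double bond, and C3-C5 drops to a single bond. The products are `C=O` and `CC(C)CO`.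

Now follow the forecaster's reasoning. The forecaster reasoned that breaking the strong C6-C1 bond would dominate the cost of this thermal, neutral process. It expected that scission to set the barrier. The forecaster reasoned that the hydroxyl on O9 would make H9 acidic enough to move early, so O9-H9 should be well stretched and H9-C5 should still be open. The forming C1-C3 bond was thought to sit at a distance typical of a six-centred pericyclic transfer. The transition state as a whole should stand roughly balanced between reactants and products, neither clearly early nor clearly late.

Turn now to the energies. Unless something else is named, an energy here is an electronic energy at B3LYP-D3(BJ)/def2-SVP in the gas phase, and a barrier is counted from the separated molecules. For the reaction as a whole, the calculation gives a -7.7 kcal/mol reaction energy in electronic energy between the separate, relaxed molecules of the two sides at B3LYP-D3(BJ)/def2-SVP in the gas phase. The climb to the saddle point comes out as a 78.8 kcal/mol barrier in electronic energy above the separated molecules at B3LYP-D3(BJ)/def2-SVP in the gas phase. The blind forecast of 55.0 kcal/mol for the barrier in electronic energy above the separated molecules at B3LYP-D3(BJ)/def2-SVP in the gas phase was 23.8 kcal/mol too low.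

Now look at the saddle point itself, beginning with the hydrogen that crosses. The optimised structure has H9-C5 measuring 1.20 Å at the transition state, on its way to H9-C5 measuring 1.10 Å at the product end of the path. The blind forecast of 1.50 Å for H9-C5 at the transition state was 0.30 Å too long. The new carbon-carbon bond comes next. Here we find C1-C3 measuring 2.48 Å, against C1-C3 measuring 1.53 Å at the product end of the path. On that distance, the blind forecast of 2.20 Å for C1-C3 at the transition state was 0.28 Å too short.

And the bonds that break? The hydroxyl bond starts with O9-H9 measuring 0.97 Å at the reactant end of the path and arrives with O9-H9 measuring 1.50 Å at the transition state. The old carbon-carbon bond starts with C6-C1 measuring 1.53 Å at the reactant end of the path and arrives with C6-C1 measuring 2.06 Å at the transition state.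

To say how far each bond has come, we need a common yardstick: the bond orders are of Wiberg's kind, in the IAO basis and the charges are IAO charges. For the two new bonds, H9-C5 stands at 68% of its change in bond order at the transition state, and C1-C3 stands at 33% of its change in bond order. For the two bonds on their way out, O9-H9 stands at 74% of its change in bond order, and C6-C1 stands at 52% of its change in bond order. Read as plain bond orders, the bond order of H9-C5 at the transition state, 0.66, is larger than that of C1-C3, 0.33, and the bond order of O9-H9 at the transition state, 0.22, is smaller than that of C6-C1, 0.48. The two bonds that only change in order stand with a bond order of 1.46 for C6-O9 at the transition state and a bond order of 1.26 for C3-C5.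

What about the electrons passing between the molecules? On the frontier orbitals of the separate partners, the gap from the HOMO of partner B to the LUMO of partner A, 8.1 eV, is larger than the gap from the HOMO of partner A to the LUMO of partner B, 7.6 eV. At the saddle point, partner B has given up 0.03 e of charge at the transition state, and partner A has taken up 0.03 e of charge at the transition state.

Now gather the four bonds into one view. On average the four forming and breaking bonds stand at 57% of their change in bond order at the transition state, with a synchronicity of 0.83 at the transition state. So where does the saddle point stand on the path? The blind forecast that the transition state would be central holds: the saddle point is central. B3LYP-D3(BJ)/def2-SVP puts this step's barrier too low: on the same geometries ωB97M-V/def2-TZVP gives 91.8 kcal/mol.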